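`c1ccc([N+:3](=[CH2:8])[O-:7])cc1.OC[C:1]#[CH:9]>>OC[C:1]1=[CH:9][O:7][N:3](c2ccccc2)[CH2:8]1`

`c1ccc([N+:3](=[CH2:8])[O-:7])cc1.CS[C:1]#[CH:9]>>CS[C:1]1=[CH:9][O:7][N:3](c2ccccc2)[CH2:8]1`

Each of the two reactions drawn here, read from left to right, is a 1,3-dipolar cycloaddition of a nitrone to an alkyne.

Both members start from the same nitrone. In it, N3 carries a phenyl ring and a formal positive charge, is double-bonded to the methylene carbon C8, and is single-bonded to O7, which carries a formal negative charge. The partner in each member is a terminal alkyne with the triple bond C1-C9: C9 bears a hydrogen, and C1 bears the substituent. Two bonds form in each reaction, C8-C1 and O7-C9, and no bond breaks as drawn. C8-N3 drops to a single bond, and C1-C9, a triple bond in the alkyne, is a double bond in the product. The one group that is changed sits on C1, an atom that gains a bond to C8. The hydroxymethyl member has a hydroxymethyl group there, attached through its carbon; the methylthio member has a methylthio group, attached through its sulfur. Each product is a five-membered ring of N3, O7, C9, C1 and C8. The phenyl ring stays on N3, the changed group stays on C1, C8 is a ring methylene, and neither product carries a formal charge.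

The geometries come from B3LYP-D3(BJ)/def2-SVP for both levels; either member's barrier starts from the separated molecules; a gap is called only where it is larger than 1.0 kcal/mol; electronic energy and the gas phase apply to every barrier here. At B3LYP-D3(BJ)/def2-SVP one finds a barrier of 3.1 kcal/mol for the hydroxymethyl member and of 3.1 kcal/mol for the methylthio member: the two are the same to the tenth, too close to call. At B3LYP-D3(BJ)/def2-TZVP, the hydroxymethyl member has a barrier of 8.3 kcal/mol and the methylthio member one of 7.1 kcal/mol, a gap of 1.2 kcal/mol with the methylthio member as the lower. Between B3LYP-D3(BJ)/def2-SVP and B3LYP-D3(BJ)/def2-TZVP the two barriers move by +5.2 kcal/mol (the hydroxymethyl member) and +4.0 kcal/mol (the methylthio member); the methylthio member's barrier less the hydroxymethyl member's makes a gap of 0.0 kcal/mol before the change and of -1.2 kcal/mol after, a move of 1.2 kcal/mol. Taking the counted pairs of the class together, 334 pairs of 339 reactions, barriers move by 4.8 kcal/mol in the median, gaps by 0.4 kcal/mol, each taken without its sign; in eight of ten pairs the gap moves by 0.9 kcal/mol at most; among the 224 pairs with a called gap at B3LYP-D3(BJ)/def2-SVP the order is the same at B3LYP-D3(BJ)/def2-TZVP for 201, the other way round for none and too close to call for 23; this pair is one of those counted. Should a further pair of this class come up, the estimate of the gap at B3LYP-D3(BJ)/def2-TZVP is the gap at B3LYP-D3(BJ)/def2-SVP, to within 0.9 kcal/mol in eight cases of ten; the barriers themselves move at least twice as far: 4.8 kcal/mol in the median against 0.4 kcal/mol; how true either level is lies outside these numbers. Worked on this pair: a move of 1.2 kcal/mol, beyond the allowance of 0.9 kcal/mol; the order of the two is too close to call at B3LYP-D3(BJ)/def2-SVP and called at B3LYP-D3(BJ)/def2-TZVP, with the methylthio member the lower.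

How often such an estimate holds was counted on some computed cases of the class; for further cases it may hold less often.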